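In `C[C:1]#[C:6]C.CC(C)(C)[S:3][OH:5]>>CC(C)(C)[S@:3](/[C:6](C)=[CH:1]/C)=[O:5]`, the bonds to be made are C1-H5 and C6-S3, and the bond to be broken is O5-H5. The step drawn here, read from left to right, is a syn addition of a sulfenic acid to an alkyne over five centres, giving the vinyl sulfoxide. On the left stands the alkyne `C[C:1]#[C:6]C`, a chain of four carbons whose inner pair, C1 and C6, is joined by a triple bond, with one methyl group on each. Beside it stands the sulfenic acid `CC(C)(C)[S:3][OH:5]`, in which S3 carries a tert-butyl group and a single bond to O5, and O5 carries H5. On the right stands the vinyl sulfoxide `C/[CH:1]=[C:6](\C)[S@:3](=[O:5])C(C)(C)C`, one molecule that contains every atom of the two reactants. H5 passes from O5 to C1, which now carries its methyl group, the former H5 and a double bond to C6. At C6 the substituents are its methyl group and S3. The link C1-C6, triple in the alkyne, is drawn double in the product, and the two methyl groups are drawn cis across it. The sulfur-oxygen bond, single in the acid, is drawn double, with O5 as the sulfoxide oxygen. S3 has three substituents in the product, the tert-butyl group, O5 and C6, and it is drawn with a defined configuration. Both levels are run on one set of geometries, from B3LYP-D3(BJ)/def2-SVP; reaction energies are differences between the separate, relaxed molecules of the two sides; the energies are electronic, in the gas phase. From M06-2X/def2-TZVP to ωB97M-V/def2-TZVP this step's reaction energy goes from -23.3 kcal/mol to -26.4 kcal/mol; that is a shift of -3.1 kcal/mol. Within the class, over 289 counted steps, the shift has a median of -2.9 kcal/mol, eight of ten from -3.4 kcal/mol to -2.6 kcal/mol; among those counted, this step lies inside that span. For a further step in this class, the estimate of the reaction energy at ωB97M-V/def2-TZVP is the value at M06-2X/def2-TZVP less 2.9 kcal/mol; 0.5 kcal/mol is the margin, as far as that span reaches from the median; it is the shift's spread that the margin measures: how near either level comes to the true value is another matter. For this step the rule yields -23.3 kcal/mol less 2.9 kcal/mol, that is -26.2 kcal/mol; at ωB97M-V/def2-TZVP the calculation gives -26.4 kcal/mol, a gap of 0.2 kcal/mol, inside the margin.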